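`c1(Br)[c:6](C)[c:2]([NH:3][C:4]([CH:8]2CCCCCC2)=[O:5])c(=[O:7])n(Cc2ccc(Br)cc2)c1`

I start with the rings. A pyridone ring carries a methyl group on C6 and a bromine beside it. Its ring nitrogen holds a benzyl group, and that benzene ring ends in another bromine. N3 hangs on C2 of the pyridone, and C4 links N3 to C8 of a cycloheptane ring. Here is the drawing: `c1(Br)[c:6](C)[c:2]([NH:3][C:4]([CH:8]2CCCCCC2)=[O:5])c(=[O:7])n(Cc2ccc(Br)cc2)c1`. The moving part is C4-N3, with O5 on C4 and H3 on N3. No bond forms or breaks: this is a rotation about the carbon-nitrogen bond in an N-aryl amide. I need numbers for it. Both energies and geometries were taken from OrbMol v2, which is a neural network potential.

The forecaster took the start for the ordinary trans secondary amide and the end for the cis form, with the pyridone ring on the same side as the cycloheptyl group. It reasoned that the turn about C4-N3 broke the donation of the nitrogen lone pair into the carbonyl. A ring on nitrogen competed for that pair, but C2 was flanked by the ring carbonyl bearing O7 and by C6 with its methyl group, buttressed by the bromine, so it judged the ring twisted and a weak competitor. Strain in the crowded start and the bulky cycloheptyl group seemed to trim the barrier a little, and the partial loss of the contact between H3 and O7 at the saddle supported its estimate. It judged the end form less stable, with the cycloheptyl group pressing on the ring, yet it kept the penalty limited, as H3 could still approach O7 and the ring's tilt eased the clash. At the saddle it pictured C4-N3 losing its partial double-bond character and lengthening.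

Now the calculation. Numbers mean gas-phase electronic energy, counted from the starting form. I find a climb of 15.1 kcal/mol to the saddle point. The barrier is that of one starting conformer. On the barrier the forecaster named 17.0 kcal/mol, which is 1.9 kcal/mol too high. Counted from the start, the final form is 4.9 kcal/mol higher. I also note a barrier of 10.2 kcal/mol for the way back. For end minus start the forecast stood at 3.5 kcal/mol, 1.4 kcal/mol too low. Just one of the two ways over the top was computed. I keep that in mind. The potential mimics ωB97M-V in def2-TZVPD.

Now the shape. C4-N3 is 1.39 Å before the turn, 1.47 Å in the transition structure and 1.38 Å after the turn. For the axis at the saddle point the forecast was 1.44 Å, 0.03 Å too short. At the transition state C4-O5 measures 1.20 Å; it is 1.21 Å before the turn and 1.21 Å after the turn. The total of the bond angles around N3 goes from 349° before the turn to about 335° at the transition state and to 354° after the turn. The side of O5 is held by C2 before the turn and by H3 after the turn. At the saddle point the torsion O5-C4-N3-H3 comes to 59°; it is about -160° before the turn and about -5° after the turn. The torsion O5-C4-N3-C2 goes from about -20° before the turn to -68° in the transition state and to about -160° after the turn. At the saddle point C2 and H3 straddle the carbonyl plane and lean toward O5. The distance H3···O7 moves from 2.3 Å through 3.7 Å in the transition state to 3.3 Å. Last, I watch the rest of the molecule. C2-N3 turns as well on the way. The tilt about C2-N3, counted from flat, moves from about 65° through about 35° in the transition state to about 50°. The group joined through C4-C8 turns as well.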